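`C[C:6]#[N+:3][N-:1]/[CH:4]=[N:2]/c1cc(F)cc(F)c1`

The one bond to make is C6-N2, and no bond has to be broken. The step as drawn is `C[C:6]#[N+:3][N-:1]/[CH:4]=[N:2]/c1cc(F)cc(F)c1>>C[c:6]1[n:3][n:1][cH:4][n:2]1-c1cc(F)cc(F)c1`. The step drawn here, read from left to right, is a ring closure of an N-imidoyl nitrile imine to a 4H-1,2,4-triazole.

On the left stands an open chain. C6 carries the methyl group and is drawn with a triple bond to N3. N3 bears the positive charge and is joined to N1, which bears the negative charge. N1 is joined to C4, the carbon with the hydrogen on it, and C4 has a double bond to N2. N2 carries the aryl ring with its two fluorines. On the right, the methyl group is still on C6 and the aryl ring is still on N2.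

The product has a five-membered ring and no formal charges. Going round that ring, the atoms are C6, N3, N1, C4 and N2, and the new bond C6-N2 is what closes it. C6-N3 and C4-N2 are drawn triple and double on the left, and both are ring bonds on the right. N1-C4 is drawn single on the left and gains double-bond character in the ring.

Two conventions apply to everything that comes next. Unless something else is named, barriers are counted from the minimum at the reactant end of the path and given in electronic energy, in the gas phase, at B3LYP-D3(BJ)/def2-SVP. Bond orders are Wiberg bond orders in the IAO basis and charges are IAO charges.

Now to the path, from the reactant end, with C6 and N2 as the atoms that have to meet. Where does the transition state lie? The transition state comes at 16% of the stretch of the path in which the bonds change. With C6 and N2 as the atoms to look at, the point at 16% of the stretch of the path in which the bonds change has an electronic energy at B3LYP-D3(BJ)/def2-SVP in the gas phase of 6.3 kcal/mol above the minimum at the reactant end of the path, with 2.44 Å for C6-N2 (bond order 0.19).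

How high is the barrier? The calculation gives a barrier that comes to 6.3 kcal/mol in electronic energy above the minimum at the reactant end of the path at B3LYP-D3(BJ)/def2-SVP in the gas phase. Beside it stands a barrier that comes to 4.9 kcal/mol in electronic energy above the minimum at the reactant end of the path at ωB97M-V/def2-TZVP//B3LYP-D3(BJ)/def2-SVP in the gas phase.

How far has the bond change come at the transition state? Judged by how far the bond change has come at the transition state, 12% (under 40% early, over 60% late), the transition state is early; the per cent of the stretch says where it lies on the way, which is another measure. The path runs in one stage.

C6-N2 is the one bond drawn as new, and it is the one to watch along the path. Where on the path does it reach the middle of its change? C6-N2 reaches half of its change at 56% of the stretch of the path in which the bonds change.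

Back at C6 and N2, the point at 99% of the stretch of the path in which the bonds change has an electronic energy at B3LYP-D3(BJ)/def2-SVP in the gas phase of 29.0 kcal/mol below the minimum at the reactant end of the path, with 1.48 Å for C6-N2 (bond order 1.10). At 99% of that stretch the path is not yet at its end: the energy there lies 17.6 kcal/mol above the minimum at the product end of the path. The step as a whole comes with a reaction energy of -46.6 kcal/mol in electronic energy between the minima at the two ends of the path at B3LYP-D3(BJ)/def2-SVP in the gas phase. On the same geometries the more reliable ωB97M-V/def2-TZVP gives this step a reaction energy of -54.0 kcal/mol.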